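What sits on the reacting atoms? In `[C-:9]#CC`, C9 is the end carbon of the chain: it carries the negative charge and is triply bonded to the next carbon, which bears a methyl group. In `C=C(Cl)[CH:1]=[O:7]`, C1 is the aldehyde carbon. It holds one hydrogen, is double-bonded to O7 and is joined to a carbon that carries a chlorine atom and a methylene end.

Which bonds change? C9-C1 forms, and C1-O7 drops to a single bond. The negative charge of the product is drawn on O7.

The step drawn here, read from left to right, is a 1,2-addition of a nucleophile to the carbonyl group of an unsaturated carbonyl compound.

How high should the barrier be? The forecaster thought the anion small, with its charge held on the attacking atom. It reasoned that an aldehyde carbon should be a ready target for such an anion. The chlorine was thought to sharpen that target by an inductive pull on electrons. The forecaster concluded that these features should keep the barrier down.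

How much energy should the step release? The forecaster argued that charge should pass from a poorly stabilised carbanion to an alkoxide oxygen. It expected the lost carbon-oxygen pi bond to cost energy, and it expected the new carbon-carbon sigma bond and the better placement of charge to repay that cost. The step should then be clearly exothermic.

Now to the calculation. What follows is electronic energy at ωB97M-V/def2-TZVP on geometries from B3LYP-D3(BJ)/ma-def2-SVP (with p functions on hydrogen) in a conductor-like polarizable continuum model of dimethyl sulfoxide wherever nothing else is named, with each barrier counted from the complex of the two partners; the geometries were optimised in that medium too. The addition of C9 to C1 has a 4.2 kcal/mol barrier in electronic energy above the complex of the two partners at ωB97M-V/def2-TZVP//B3LYP-D3(BJ)/ma-def2-SVP (with p functions on hydrogen) in a conductor-like polarizable continuum model of dimethyl sulfoxide. The blind forecast of 6.0 kcal/mol for the barrier in electronic energy above the complex of the two partners at ωB97M-V/def2-TZVP//B3LYP-D3(BJ)/ma-def2-SVP (with p functions on hydrogen) in a conductor-like polarizable continuum model of dimethyl sulfoxide lies 1.8 kcal/mol over the calculated value and counts as a hit.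

The two ends of the path come next. The calculation finds a reaction energy of -16.2 kcal/mol in electronic energy between the minima at the two ends of the path at ωB97M-V/def2-TZVP//B3LYP-D3(BJ)/ma-def2-SVP (with p functions on hydrogen) in a conductor-like polarizable continuum model of dimethyl sulfoxide. The blind forecast of -26.0 kcal/mol for the reaction energy in electronic energy between the minima at the two ends of the path at ωB97M-V/def2-TZVP//B3LYP-D3(BJ)/ma-def2-SVP (with p functions on hydrogen) in a conductor-like polarizable continuum model of dimethyl sulfoxide lies 9.8 kcal/mol under the calculated value.

What becomes of the barrier when the kind of energy changes? With zero-point energy included, the saddle point has a 3.9 kcal/mol barrier in electronic energy with zero-point energy above the complex of the two partners at ωB97M-V/def2-TZVP//B3LYP-D3(BJ)/ma-def2-SVP (with p functions on hydrogen) in a conductor-like polarizable continuum model of dimethyl sulfoxide. Going from electronic energy to electronic energy with zero-point energy at B3LYP-D3(BJ)/ma-def2-SVP (with p functions on hydrogen) in a conductor-like polarizable continuum model of dimethyl sulfoxide moves the barrier, counted from the complex of the two partners, by 0.3 kcal/mol, which counts as about the same.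

What does enthalpy add to that? The enthalpy of activation is the enthalpy of the saddle point less that of its starting point, with zero-point energy and thermal energy counted in both. Here the calculation has a 3.4 kcal/mol barrier in enthalpy above the complex of the two partners at ωB97M-V/def2-TZVP//B3LYP-D3(BJ)/ma-def2-SVP (with p functions on hydrogen) in a conductor-like polarizable continuum model of dimethyl sulfoxide. Going from electronic energy to enthalpy at B3LYP-D3(BJ)/ma-def2-SVP (with p functions on hydrogen) in a conductor-like polarizable continuum model of dimethyl sulfoxide moves the barrier, counted from the complex of the two partners, by 0.8 kcal/mol, which counts as about the same.

And free energy? The harmonic treatment gives a 2.9 kcal/mol barrier in free energy (harmonic, 1 atm) above the complex of the two partners at ωB97M-V/def2-TZVP//B3LYP-D3(BJ)/ma-def2-SVP (with p functions on hydrogen) in a conductor-like polarizable continuum model of dimethyl sulfoxide. Going from electronic energy to free energy (harmonic, 1 atm) at B3LYP-D3(BJ)/ma-def2-SVP (with p functions on hydrogen) in a conductor-like polarizable continuum model of dimethyl sulfoxide lowers the barrier, counted from the complex of the two partners, by 1.3 kcal/mol.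

How does the treatment of the low modes enter? Handling them after Grimme gives a 3.7 kcal/mol barrier in free energy (low modes after Grimme, 1 atm) above the complex of the two partners at ωB97M-V/def2-TZVP//B3LYP-D3(BJ)/ma-def2-SVP (with p functions on hydrogen) in a conductor-like polarizable continuum model of dimethyl sulfoxide. Going from electronic energy to free energy (low modes after Grimme, 1 atm) at B3LYP-D3(BJ)/ma-def2-SVP (with p functions on hydrogen) in a conductor-like polarizable continuum model of dimethyl sulfoxide moves the barrier, counted from the complex of the two partners, by 0.5 kcal/mol, which counts as about the same.

The standard state is the last question. With the other standard state, the harmonic treatment has a 2.9 kcal/mol barrier in free energy (harmonic, 1 M) above the complex of the two partners at ωB97M-V/def2-TZVP//B3LYP-D3(BJ)/ma-def2-SVP (with p functions on hydrogen) in a conductor-like polarizable continuum model of dimethyl sulfoxide. The treatment after Grimme there has a 3.7 kcal/mol barrier in free energy (low modes after Grimme, 1 M) above the complex of the two partners at ωB97M-V/def2-TZVP//B3LYP-D3(BJ)/ma-def2-SVP (with p functions on hydrogen) in a conductor-like polarizable continuum model of dimethyl sulfoxide.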